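The groups next to the metal come first in the step `CC1(C)[C@@H]2CC[C@@]1(c1nc(-c3ccncc3)no1)[C:4](=[O:5])C2.[IrH+:3]<-1<-2<-3<-45(<-[NH:6](CC[O:7]5)C)<-[cH]5[cH]4[cH-]1[cH]2[cH]53>>CC1(C)[C@@H]2CC[C@@]1(c1nc(-c3ccncc3)no1)[C@H:4]([OH:5])C2.[Ir+:3]<-1<-2<-3<-45(<-[cH-]6[cH]4[cH]3[cH]2[cH]16)[O:7]CC[N:6]5C`: Ir3 carries the hydride H3, a ring of carbons, and the nitrogen N6, which holds the proton H6 and a methyl group. The ligands on Ir3 at the start include cyclopentadienyl and an amino alkoxide. A chain of carbons runs from N6 to O7, and with Ir3 these atoms form a ring. What happens here is the reduction of a carbonyl group by an iridium hydride and the amine bound beside it. The other partner is a ketone: C4 and O5 belong to a bridged carbon ring, which also bears methyl groups on its bridge and an oxadiazole ring with a pyridine ring attached. The neural network potential OrbMol v2 provided the structures and energies. The hydrogens H3 and H6 are the travelling atoms; the ketone ends as an alcohol on C4, and N6 keeps its methyl group and its chain. In the drawing C4-H3 and O5-H6 form, and Ir3-H3 and N6-H6 break.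

Does the complex as a whole carry a net charge? The charges drawn on the metal and on its ring cancel, and the complex is neutral. Do the alcohol and the metal fragment drift apart once the hydrogens have moved? The two molecules make up a single complex at the start and at the end. Do the hydride and the proton move in step or in turn?

The hydride comes first. Ir3-H3 runs from 1.59 Å in the first minimum to 1.95 Å at the transition state. At the saddle point C4-H3 is 1.21 Å, in the second minimum 1.09 Å. The angle Ir3-H3-C4 measures 155° at the saddle point. The proton follows on the nitrogen side. N6-H6 is 1.02 Å in the first minimum and 1.13 Å at the saddle. O5-H6 is 0.98 Å in the second minimum. The carbonyl group answers as its carbon takes up the hydride. In the first minimum O5-C4 is 1.20 Å, at the transition state 1.32 Å, in the second minimum 1.41 Å. The ring on the metal takes part as well. Ir3-N6 passes from 2.14 Å through 2.08 Å at the saddle point to 1.95 Å. Ir3-O7 measures 1.99 Å at the saddle, against 2.05 Å in the first minimum and 1.96 Å in the second minimum. Taken together, these lengths settle the question of order. The hydride still bridges metal and carbon at the saddle point, nearer to carbon, while the proton is on the move. No length is given for O5-H6 at the transition state, where the method is less sure.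

What, then, does the passage cost, and where does the path end? OrbMol v2 aims to copy ωB97M-V/def2-TZVPD, and a small network trained at this level on like steps corrected the electronic energies. Zero-point energy is missing from the electronic energies, and a hydrogen moves in this step. The measure is gas-phase electronic energy, from the first minimum. The path begins with a 19.2 kcal/mol barrier. Just one starting arrangement and conformer of the partners was followed. Counted from the start, the final form is 3.3 kcal/mol higher. The profile also carries 15.9 kcal/mol for the reverse step.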